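Which groups sit on or next to the reacting atoms of `CCC(=O)[C:3]1=[C:1](c2ccccc2)[CH2:2][C:9](=[O:8])[CH2:7]1>>CCC(=O)[C:3]([C:1](c1ccccc1)=[CH2:2])=[CH2:7].[C-:9]#[O+:8]`?

As drawn, from left to right, this step is a cheletropic loss of carbon monoxide from a cyclic ketone to a diene.

The reactant `CCC(=O)[C:3]1=[C:1](c2ccccc2)[CH2:2][C:9](=[O:8])[CH2:7]1` is a ketone built on a five-membered ring of C3, C1, C2, C9 and C7. The ring carbonyl carbon C9 carries O8 and stands between two methylene carbons, C2 and C7. C2 is attached to C1, which bears the phenyl group. C7 is attached to C3, which bears the propanoyl group through that group's carbonyl carbon. C1 and C3 share the double bond of the ring.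

Which bonds break? Two do, C2-C9 and C7-C9, and both belong to C9. Each of the methylene carbons loses its link to the ring carbonyl carbon, and C9 keeps O8 as its sole partner.

What does the small fragment become? It is `[C-:9]#[O+:8]`, carbon monoxide, drawn with a triple bond between C9 and O8, a formal negative charge on C9 and a formal positive charge on O8.

What becomes of the remaining four ring carbons? C2-C1 rises to a double bond, C3-C7 rises to a double bond, and C1-C3 drops to a single bond. The result is the open-chain diene `[CH2:7]=[C:3]([C:1](=[CH2:2])c1ccccc1)C(=O)CC`, with C2 and C7 as its methylene ends. In this diene, the C3-C7 double bond stands next to the ketone carbonyl, and the C2-C1 double bond stands next to the phenyl group.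

Every barrier is taken from the reactant at its lowest located minimum; one level serves throughout, B3LYP-D3(BJ)/def2-SVP, and the energies are electronic; the geometries are those optimised in the gas phase, and a solvent model enters by single-point energies on them.

For this step a barrier of 53.5 kcal/mol in the gas phase stands beside one of 56.2 kcal/mol in a conductor-like polarizable continuum model of acetonitrile; the shift with the change of medium is +2.7 kcal/mol.

Across the 453 steps counted in this class, the median shift of the barrier is +1.9 kcal/mol; eight of ten lie between +1.0 kcal/mol and +2.4 kcal/mol; this step belongs to those counted and lies above that span.

Should a further step of the class come up, its barrier in the gas phase plus 1.9 kcal/mol stands for the one in the conductor-like model of acetonitrile, in most cases within 0.9 kcal/mol, the farthest that the span runs from its median; no error of a continuum model is in that margin, only the spread of the shift.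

Worked through for this step, 53.5 kcal/mol plus 1.9 kcal/mol equals 55.4 kcal/mol; in the conductor-like model of acetonitrile the calculation finds 56.2 kcal/mol, so that 0.8 kcal/mol lies between the two, inside the margin; had nothing been added, 2.7 kcal/mol would lie between the two; the margin goes by the span's longer side, so a step past the end that lies nearer the median may still be inside it.

How often such an estimate holds was counted on some computed cases of the class; for further cases it may hold less often.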